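`FC(F)[C:9]#[N+:7][S-:6].CCO[CH:8]=[C:4](C)C>>CCO[C@@H:8]1[C:9](C(F)F)=[N:7][S:6][C:4]1(C)C`

`C[C:9]#[N+:7][S-:6].CCO[CH:8]=[C:4](C)C>>CCO[C@@H:8]1[C:9](C)=[N:7][S:6][C:4]1(C)C`

The two reactions drawn here belong to one class: read from left to right, each is a 1,3-dipolar cycloaddition of a nitrile sulfide to an alkene.

One group separates the two reactions: the difluoromethyl member carries a difluoromethyl group on C9, and the methyl member carries a methyl group on that same atom. The rest of the two drawings is identical. In each member the nitrile sulfide is a chain of three atoms, C9, N7 and S6, with a triple bond from C9 to N7, a formal positive charge on N7 and a formal negative charge on the end atom S6. The alkene partner is one molecule for both: C8 bears an ethoxy group and a hydrogen, C4 bears two methyl groups, and a double bond joins C8 and C4. Two bonds form in each reaction, C9-C8 and S6-C4. Every atom of both partners stays in the product. C9-N7, triple as drawn, is a double bond in the product, and C8-C4 is a single bond there. The changed group sits directly on a reacting atom: C9 gains the new bond to C8. Each product is a neutral five-membered ring of three carbons, one nitrogen and one sulfur, with the ethoxy group, the two methyl groups and the changed group as its substituents.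

Each structure is the one optimised at B3LYP-D3(BJ)/def2-SVP, whatever the level of its energy; at 1.0 kcal/mol or less a gap counts as too close to call; either member's barrier starts from the separated molecules; every barrier below is an electronic energy in the gas phase.

The difluoromethyl member comes to a barrier of 2.9 kcal/mol at B3LYP-D3(BJ)/def2-SVP, the methyl member to one of 9.8 kcal/mol: the two lie 6.9 kcal/mol apart, and the difluoromethyl member has the lower barrier.

The difluoromethyl member's barrier stands at 7.2 kcal/mol and the methyl member's at 12.9 kcal/mol at B3LYP-D3(BJ)/def2-TZVP, a gap of 5.7 kcal/mol with the difluoromethyl member as the lower.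

Going from B3LYP-D3(BJ)/def2-SVP to B3LYP-D3(BJ)/def2-TZVP, the barrier of the difluoromethyl member moves by +4.3 kcal/mol, that of the methyl member by +3.1 kcal/mol; the gap, the methyl member's barrier less the difluoromethyl member's, goes from +6.9 kcal/mol to +5.7 kcal/mol: a move of 1.2 kcal/mol.

Over 522 counted pairs, made of 364 reactions of this class, a gap moves by 0.4 kcal/mol in the median where a barrier moves by 2.7 kcal/mol (sizes alone), and by 0.8 kcal/mol or less in eight pairs of ten; of the 284 pairs whose gap is called at B3LYP-D3(BJ)/def2-SVP, the order is kept at B3LYP-D3(BJ)/def2-TZVP by 254, turned round by none and too close to call for 30; this pair is among those counted.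

If a further pair of this class is in question, the estimate of the gap at B3LYP-D3(BJ)/def2-TZVP is the gap at B3LYP-D3(BJ)/def2-SVP, to within 0.8 kcal/mol in eight cases of ten; a single barrier is another matter: its median move, 2.7 kcal/mol, is at least twice the gap's, 0.4 kcal/mol; these numbers are on the change of level alone, not on how true either level is.

This pair's gap moves by 1.2 kcal/mol, beyond the 0.8 kcal/mol that eight of ten keep; the order of the two holds, with the difluoromethyl member the lower at B3LYP-D3(BJ)/def2-SVP as at B3LYP-D3(BJ)/def2-TZVP.

How often such an estimate holds was counted on some computed cases of the class; for further cases it may hold less often.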